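`CC(C)(C)/[CH:8]=[CH:5]\[CH2:3][N:9]=[N+:4]=[N-:6]>>CC(C)(C)[C@H:8]([CH:5]=[CH2:3])[N:6]=[N+:4]=[N-:9]`

`N#C/[CH:8]=[CH:5]\[CH2:3][N:9]=[N+:4]=[N-:6]>>N#C[C@H:8]([CH:5]=[CH2:3])[N:6]=[N+:4]=[N-:9]`

The pair shown is made of two reactions of a single class: each time, from left to right as drawn, a [3,3]-sigmatropic shift of an allylic azide (Winstein rearrangement).

The single change between the two reactions is the group on C8: the tert-butyl member carries a tert-butyl group there, the cyano member a cyano group. On the left-hand side of each reaction stands an open-chain allylic azide. C3 is a methylene carbon that bears the azide chain through N9, with N4 in the middle of the chain and N6 at its free end. C3 is joined by a single bond to C5, and C5 by a double bond to C8. On the right-hand side stands an isomer of that azide. The azide chain hangs on C8 through N6, and N9 is its free end. C3 is a terminal methylene carbon, doubly bonded to C5. The bond that the right-hand side has and the left-hand side lacks is N6-C8; the one that is gone is N9-C3. C3-C5 rises to a double bond, and C5-C8 drops to a single bond. The changed group stands directly on C8, an atom whose bonds change, on both sides. On the left-hand side C8 is an alkene carbon bearing the group and one hydrogen; on the right-hand side it is a saturated stereocentre carrying the group, N6, C5 and one hydrogen.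

The same structures, those optimised at B3LYP-D3(BJ)/def2-SVP, are used at both levels; the four reaction energies are electronic energies, computed for the gas phase; for both members the reaction energy is taken between the reactant and the product, each at its lowest located minimum, right-hand side less left-hand side; two reaction energies within 1.0 kcal/mol of each other are too close to call; otherwise the more negative one is named as the lower. Taken at B3LYP/def2-SVP, the reaction energy is -2.6 kcal/mol in the tert-butyl member's case and 7.7 kcal/mol in the cyano member's: a difference of 10.3 kcal/mol, and the tert-butyl member lies lower. The tert-butyl member's reaction energy at B3LYP-D3(BJ)/def2-SVP amounts to -3.2 kcal/mol, the cyano member's to 6.9 kcal/mol, so that the tert-butyl member lies 10.1 kcal/mol lower. On paper, the cyano member's reaction forwards and the tert-butyl member's backwards add up to an exchange, whose energy is the cyano member's reaction energy less the tert-butyl member's. As the level changes, the tert-butyl member's reaction energy shifts by -0.6 kcal/mol, the cyano member's by -0.8 kcal/mol; the difference was +10.3 kcal/mol and becomes +10.1 kcal/mol: a change of 0.2 kcal/mol. From 83 reactions of this class 107 pairs were formed and counted: the median sizes are 0.6 kcal/mol for the shift of a reaction energy and 0.4 kcal/mol for the change of a difference; in eight pairs out of ten the change stays at 0.9 kcal/mol or less; ranking is possible at B3LYP/def2-SVP for 82 pairs: at B3LYP-D3(BJ)/def2-SVP the ranking comes out the same in 78, opposite in 1, too close to call in 3; the pairs counted for the class include this pair. On a further pair from this class, take the difference at B3LYP-D3(BJ)/def2-SVP to be its value at B3LYP/def2-SVP: within 0.9 kcal/mol of that value eight times out of ten; of the 82 ranked pairs the ranking survives in 78; single reaction energies are shifted more, but less than twice as much: 0.6 kcal/mol against 0.4 kcal/mol in the median; the 0.9 kcal/mol reflects how the differences scatter, not how accurate either level is. Carried over unchanged, this pair's difference would be off by 0.2 kcal/mol, within the 0.9 kcal/mol allowed; at B3LYP/def2-SVP as at B3LYP-D3(BJ)/def2-SVP, the lower reaction energy belongs to the tert-butyl member.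

How often such an estimate holds was counted on some computed cases of the class; for further cases it may hold less often.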